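`CC(C)CC[CH2:3][C:2](=O)[N:9]=[N+:6]=[N-:5]>>CC(C)CC[CH2:3][N:9]=[C:2]=O.[N:6]#[N:5]`

`O=[C:2]([N:9]=[N+:6]=[N-:5])[CH2:3]COc1ccccc1>>[N:5]#[N:6].O=[C:2]=[N:9][CH2:3]COc1ccccc1`

The pair shown is made of two reactions of a single class: from left to right as drawn, a Curtius rearrangement each time.

The single change between the two structures is one group: the isobutyl member carries an isobutyl group where the phenoxy member carries a phenoxy group. On the left-hand side of each reaction stands one molecule, an acyl azide, in which C2 is bonded to C3 and to the azide chain of N9, N6 and N5. On the right-hand side stand two molecules: dinitrogen, made of N5 and N6, and an isocyanate, in which N9 links C3 to C2. The right-hand side has one new single bond, C3-N9. Gone from the left-hand side are C3-C2 and N9-N6. C2-N9 rises to a double bond, and N6-N5, drawn double on the left, is a triple bond on the right. In each member the changed group lies further off from the atoms whose bonds change: it is attached to the methylene carbon bonded to C3. On the right-hand side it belongs to the isocyanate, on that methylene carbon again, with C3 now bonded to N9.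

Lower means further towards the negative; at 1.0 kcal/mol or less apart, two reaction energies are too close to call; the same structures, optimised at B3LYP-D3(BJ)/def2-SVP, are used for both kinds of energy, and the harmonic frequencies come from that level; a reaction energy is, for both members, the difference between the separate, relaxed molecules of the two sides, left-hand side subtracted from right-hand side; neither the level nor the medium changes: each number is a reaction energy at B3LYP-D3(BJ)/def2-SVP in the gas phase; the conditions behind a free energy are an ideal gas at 1 atm for each molecule, and 298.15 K; one molecule ends as two in both reactions: translation and rotation are gained at the cost of vibration, a gain of entropy that the free energy counts and the electronic energy does not.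

In electronic energy the isobutyl member shows a reaction energy of -43.2 kcal/mol, the phenoxy member one of -45.3 kcal/mol; the phenoxy member's reaction energy is the lower of the two, by 2.1 kcal/mol.

Taken in free energy, the reaction energy is -55.8 kcal/mol in the isobutyl member's case and -57.3 kcal/mol in the phenoxy member's, so that the phenoxy member lies 1.5 kcal/mol lower.

The difference, the phenoxy member's reaction energy less the isobutyl member's, is what a formal exchange would cost or give: the phenoxy member's reaction forwards together with the isobutyl member's backwards.

As the kind of energy changes, the isobutyl member's reaction energy shifts by -12.6 kcal/mol, the phenoxy member's by -12.0 kcal/mol; the difference reads -2.1 kcal/mol in electronic energy and -1.5 kcal/mol in free energy and so changes by 0.6 kcal/mol.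

For this class the count runs over 297 pairs, which draw on 203 reactions: a reaction energy shifts by 12.7 kcal/mol in the median, a difference by 0.4 kcal/mol (sizes only); eight in ten differences change by 0.8 kcal/mol at most; 148 pairs can be ranked in electronic energy, and in free energy the ranking is unchanged in 126, reversed in none and lost, as too close, in 22; that count includes this pair.

For a pair of the class that was not counted, take the difference in free energy to be its value in electronic energy: within 0.8 kcal/mol of that value eight times out of ten; of the 148 ranked pairs the ranking survives in 126; for a single reaction energy the median shift is 12.7 kcal/mol, two times the difference's 0.4 kcal/mol or more; agreement between the two settings is counted; the accuracy of the harmonic treatment is a separate matter.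

In this pair the difference changes by 0.6 kcal/mol, within the rule's 0.8 kcal/mol; the phenoxy member stays the lower member, in electronic energy and in free energy.

How often such an estimate holds was counted on some computed cases of the class; for further cases it may hold less often.

The electronic reaction energies are better taken from ωB97M-V/def2-TZVP, which on the same geometries gives -52.0 kcal/mol for the isobutyl member and -54.4 kcal/mol for the phenoxy member.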